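Let's take the ring on the left of the board, `C[n:2]1[n:8][n:3][c:5](-c2ccccc2Br)[n:4]1`, and see what hangs on it. It has five atoms, four nitrogens and one carbon. A methyl group sits on N2, and a phenyl ring sits on C5, with bromine on the ring carbon next to the point of attachment. N3 and N4 are the two neighbours of C5, while N8 lies between N2 and N3. The whole step as drawn is `C[n:2]1[n:8][n:3][c:5](-c2ccccc2Br)[n:4]1>>C[N-:2][N+:4]#[C:5]c1ccccc1Br.[N:8]#[N:3]`. The step drawn here, read from left to right, is a loss of dinitrogen from a 2,5-disubstituted tetrazole to a nitrile imine.

Now we read off the bond changes. C5-N3 breaks and N2-N8 breaks, and these two cuts free N8 and N3 as a molecule of their own, joined by a triple bond as drawn. What stays behind is a chain: the methyl group on N2, then N4, then C5 with its bromophenyl ring. The drawing puts a negative charge on N2 and a positive charge on N4, and it joins N4 to C5 by a triple bond.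

We have one set of geometries to work with. The saddle point and the minima on both sides were optimised at B3LYP-D3(BJ)/def2-SVP, and each other level is a single point on those geometries. How high is the barrier at each level, and what is the reaction energy at each? For the numbers on the board, energies are given in electronic energy at B3LYP-D3(BJ)/def2-SVP in the gas phase, unless something else is named, and a barrier is counted from the reactant at its lowest located minimum.

We begin with the level of the geometries themselves. The calculation gives a barrier of 41.6 kcal/mol in electronic energy above the reactant at its lowest located minimum at B3LYP-D3(BJ)/def2-SVP in the gas phase. For the whole step we write down a 23.9 kcal/mol reaction energy in electronic energy between the separate, relaxed molecules of the two sides at B3LYP-D3(BJ)/def2-SVP in the gas phase.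

Let's take the basis set next, keeping the same functional. This single point gives a barrier of 38.0 kcal/mol in electronic energy above the reactant at its lowest located minimum at B3LYP-D3(BJ)/def2-TZVP//B3LYP-D3(BJ)/def2-SVP in the gas phase. Beside it we write a 16.6 kcal/mol reaction energy in electronic energy between the separate, relaxed molecules of the two sides at B3LYP-D3(BJ)/def2-TZVP//B3LYP-D3(BJ)/def2-SVP in the gas phase. Against the geometry's own level, going from B3LYP-D3(BJ)/def2-SVP to B3LYP-D3(BJ)/def2-TZVP//B3LYP-D3(BJ)/def2-SVP, in electronic energy in the gas phase, lowers the barrier, counted from the reactant at its lowest located minimum, by 3.5 kcal/mol.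

Then we change the functional as well, and keep the basis set of that last single point. Here the calculation arrives at a barrier of 49.9 kcal/mol in electronic energy above the reactant at its lowest located minimum at ωB97X-D/def2-TZVP//B3LYP-D3(BJ)/def2-SVP in the gas phase. For the two sides of the step we note a 24.6 kcal/mol reaction energy in electronic energy between the separate, relaxed molecules of the two sides at ωB97X-D/def2-TZVP//B3LYP-D3(BJ)/def2-SVP in the gas phase. Against the geometry's own level once again, going from B3LYP-D3(BJ)/def2-SVP to ωB97X-D/def2-TZVP//B3LYP-D3(BJ)/def2-SVP, in electronic energy in the gas phase, raises the barrier, counted from the reactant at its lowest located minimum, by 8.3 kcal/mol.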